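What can be trusted before any energy is known? Only the drawing, so start there. In `FC(F)(F)c1ccc([N:2]=[N+:4]=[N-:6])cc1.c1coc([C:8]#[CH:5])c1>>FC(F)(F)c1ccc(-[n:2]2[n:4][n:6][cH:5][c:8]2-c2ccco2)cc1` the azide `[N-:6]=[N+:4]=[N:2]c1ccc(C(F)(F)F)cc1` carries a benzene ring on N2, and that ring bears a trifluoromethyl group para to the nitrogen. N4 stands in the middle of the azide and N6 at its free end. On the alkyne side, C5 bears a hydrogen and C8 bears the group that varies. The new bonds are N2-C8 and N6-C5. The product `FC(F)(F)c1ccc(-[n:2]2[n:4][n:6][cH:5][c:8]2-c2ccco2)cc1` contains a ring of five atoms, a triazole, and in it the group on C8 stands next to the aryl group on N2.

What differs from member to member, and how close to the reacting atoms does the difference sit? Three members put a ring carbon straight onto C8. In the 2-furyl member, `[CH:5]#[C:8]c1ccco1`, that carbon is bonded to the ring oxygen. In the 3-furyl member, `[CH:5]#[C:8]c1ccoc1`, one ring carbon stands between it and the oxygen. In the 4-pyridyl member, `[CH:5]#[C:8]c1ccncc1`, two ring carbons separate it from the ring nitrogen on either side. The (methoxycarbonyl)methyl member, `[CH:5]#[C:8]CC(=O)OC`, is built differently: a methylene carbon stands on C8, and the ester group begins one bond beyond it. The drawing thus gives two groups, rings on C8 and a saturated carbon on C8.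

What could be guessed from that alone? The forecaster reasoned that a ring conjugated with the triple bond would polarize it and make it easier to bend. The forecaster reasoned that the saturated carbon would cut the ester off from the triple bond, so that this alkyne should behave like a plain alkyl acetylene. The forecaster expected that the (methoxycarbonyl)methyl member would have a barrier above all three ring members. The forecaster judged that the 4-pyridyl group would withdraw electrons and conjugate best of the three rings, and that its barrier would lie below those of the two furyl members. The forecaster thought that the 2-furyl group would conjugate well through the carbon next to oxygen, and that the 3-furyl group would be a weaker conjugator and polarizer, with a barrier between the 2-furyl member and the (methoxycarbonyl)methyl member.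

A claim like that needs numbers, and numbers need a convention: unless the sentence names something else, read every energy as electronic energy at ωB97M-V/def2-TZVP on geometries from B3LYP-D3(BJ)/def2-SVP in the gas phase and every barrier as measured from the complex of the two partners. The blind forecast that the barriers would rise in the order the 4-pyridyl member, the 2-furyl member, the 3-furyl member and the (methoxycarbonyl)methyl member does not hold: in rising order of the barrier in electronic energy above the complex of the two partners at ωB97M-V/def2-TZVP//B3LYP-D3(BJ)/def2-SVP in the gas phase: the (methoxycarbonyl)methyl member, 24.7 kcal/mol; the 2-furyl member, 25.9 kcal/mol, and the 4-pyridyl member, 26.2 kcal/mol, and the 3-furyl member, 26.8 kcal/mol, about the same.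

How wide is the whole window? The four barriers span a range of 2.1 kcal/mol between the lowest and the highest value of the barrier in electronic energy above the complex of the two partners at ωB97M-V/def2-TZVP//B3LYP-D3(BJ)/def2-SVP in the gas phase in the series. And with the functional behind the geometries? The companion value is a range of 2.6 kcal/mol between the lowest and the highest value of the barrier in electronic energy above the complex of the two partners at B3LYP-D3(BJ)/def2-SVP in the gas phase in the series.

A barrier says nothing about where a path ends, so what lies at the far end of each? The calculation gives a reaction energy for the 2-furyl member of -63.4 kcal/mol in electronic energy between the minima at the two ends of the path at ωB97M-V/def2-TZVP//B3LYP-D3(BJ)/def2-SVP in the gas phase. Beside it stands a reaction energy for the 4-pyridyl member of -62.0 kcal/mol in electronic energy between the minima at the two ends of the path at ωB97M-V/def2-TZVP//B3LYP-D3(BJ)/def2-SVP in the gas phase. Then there is a reaction energy for the (methoxycarbonyl)methyl member of -64.4 kcal/mol in electronic energy between the minima at the two ends of the path at ωB97M-V/def2-TZVP//B3LYP-D3(BJ)/def2-SVP in the gas phase. Last comes a reaction energy for the 3-furyl member of -62.8 kcal/mol in electronic energy between the minima at the two ends of the path at ωB97M-V/def2-TZVP//B3LYP-D3(BJ)/def2-SVP in the gas phase.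

How far have the bonds got at the saddle point? That question needs a definition: bond orders are Wiberg bond orders in the IAO basis, at B3LYP-D3(BJ)/def2-SVP. The transition state is early in all four members. Could one blanket statement hide differences between members? Take two of them. N2-C8 has covered 20% of the way to its product bond order at the transition state of the (methoxycarbonyl)methyl member, and N6-C5 has covered 26% of the way to its product bond order. N2-C8 has covered 17% of the way to its product bond order at the transition state of the 2-furyl member, and N6-C5 has covered 27% of the way to its product bond order. Of the remaining two members, the two forming bonds have made 22% of their change in bond order on average at the transition state of the 3-furyl member, and the two forming bonds have made 23% of their change in bond order on average at the transition state of the 4-pyridyl member.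

One distance can be checked directly: what separates N2 from C8 in each optimised saddle point? In rising order of the length of N2-C8 at the transition state: the (methoxycarbonyl)methyl member, 2.26 Å; the 4-pyridyl member, 2.30 Å; the 2-furyl member, 2.34 Å, and the 3-furyl member, 2.34 Å, about the same. And how evenly do the two forming bonds share the work? In rising order of the synchronicity at the transition state: the 2-furyl member, 0.76, and the 3-furyl member, 0.77, and the 4-pyridyl member, 0.79, about the same; the (methoxycarbonyl)methyl member, 0.87.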